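Notes to self on this step. The forecaster could see the structures, the bonds that change, the level, the medium and the question asked. It could see no number of the calculation: no energy, no length, no bond order.

The step as drawn: `C/[N:3]=[CH:2]/[CH:9]=[C:6](/c1ccoc1)[O:4][SiH:7](C)C>>C[N:3](/[CH:2]=[CH:9]\[C:6](c1ccoc1)=[O:4])[SiH:7](C)C`.

As drawn, from left to right, this step is a 1,5-shift of a silyl group from oxygen to nitrogen.

Reading the left side: a methyl group sits on N3, and N3 is double-bonded to C2. C2 is joined to C9, C9 is double-bonded to C6, and C6 carries both the furan ring and O4. O4 holds the silicon, which also bears two methyl groups and one hydrogen. So N3, C2, C9, C6 and O4 make a chain of five atoms with a heteroatom at each end. On the right side the silicon stands on N3, C6 is a carbonyl carbon with O4 double-bonded to it, and C2 and C9 are double-bonded. N3-Si7 forms and O4-Si7 breaks, while the double bonds shift along the chain.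

The forecaster pictured a silicon with five ligands bridging the two chain ends. It thought of O4 and N3 as roughly apical, with both bonds long and partial. The forecaster reasoned that the silicon-oxygen bond being broken was stronger than the silicon-nitrogen bond being made. It expected a shift toward the product from that. The forecaster judged that the two partial bonds would still stay comparably stretched; it concluded that the transition state would be central. The forecaster argued that the chain would have to bend and that a strong silicon-oxygen bond would have to partly break. That cost should set the barrier, and the forecaster guessed a single value for it. It guessed one length each for the forming bond and the breaking bond.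

Now the geometry, starting from the oxygen. The calculation has an O4-Si7 distance of 1.73 Å at the reactant end of the path, and then an O4-Si7 distance of 1.86 Å at the transition state. The forecast of 1.95 Å for O4-Si7 came out 0.09 Å too long, which counts as a hit. On the nitrogen, the optimised structure shows an N3-Si7 distance of 2.03 Å. The forecast of 2.15 Å for N3-Si7 came out 0.12 Å too long, which counts as a hit. Then comes an N3-Si7 distance of 1.86 Å at the product end of the path.

How far has each bond come at the transition state? The charges are IAO charges and the bond orders are of Wiberg's kind, in the IAO basis, at B3LYP-D3(BJ)/def2-SVP. The two bonds at silicon show an N3-Si7 bond order of 0.50 at the transition state and an O4-Si7 bond order of 0.50. Along the chain stand a C6-O4 bond order of 1.28, an N3-C2 bond order of 1.58 and a C9-C6 bond order of 1.41.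

Next the charges on the reacting atoms. At the oxygen, the pair is -0.55 e on O4 at the reactant end of the path and -0.51 e on O4 at the transition state. At the nitrogen, the pair is -0.27 e on N3 at the reactant end of the path and -0.28 e on N3 at the transition state. At the silicon, the pair is 1.14 e on Si7 at the reactant end of the path and 1.09 e on Si7 at the transition state.

Back to the two bonds at silicon. N3-Si7 stands at 62% of its change in bond order, while O4-Si7 stands at 39% of its change in bond order. At the transition state, N3-Si7 is further along than O4-Si7. On average the two forming and breaking bonds stand at 50% of their change in bond order at the transition state. The blind forecast that the transition state would be central holds: the transition state is central.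

Turning to energies, unless something else is named, an energy here is an electronic energy at B3LYP-D3(BJ)/def2-TZVP on geometries from B3LYP-D3(BJ)/def2-SVP in the gas phase, and a barrier is counted from the reactant at its lowest located minimum. Between the two sides of the step stands a -0.1 kcal/mol reaction energy in electronic energy between the separate, relaxed molecules of the two sides at B3LYP-D3(BJ)/def2-TZVP//B3LYP-D3(BJ)/def2-SVP in the gas phase. The climb from the reactant comes out as a 3.3 kcal/mol barrier in electronic energy above the reactant at its lowest located minimum at B3LYP-D3(BJ)/def2-TZVP//B3LYP-D3(BJ)/def2-SVP in the gas phase. The blind forecast of 27.0 kcal/mol for the barrier in electronic energy above the reactant at its lowest located minimum at B3LYP-D3(BJ)/def2-TZVP//B3LYP-D3(BJ)/def2-SVP in the gas phase came out 23.7 kcal/mol too high.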